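What happens at each atom when nitrous oxide meets this alkene? Start with the drawing, `[N-:5]=[N+:9]=[O:8].CCC/[CH:2]=[CH:6]\C>>CCC[C@H:2]1[N:5]=[N:9][O:8][C@H:6]1C`, where C2 carries a propyl group, C6 carries a methyl group, and the two groups stand cis across the double bond between those carbons. The step drawn here, read from left to right, is a 1,3-dipolar cycloaddition of nitrous oxide to an alkene. The other partner is a chain of three atoms, N5, N9 and O8, drawn with two double bonds, a negative formal charge on terminal N5 and a positive one on central N9. Two bonds form: N5-C2 joins the nitrogen end to the propyl-bearing carbon, and O8-C6 joins the oxygen end to the methyl-bearing carbon. C6-C2 drops to a single bond, and O8-N9 drops to a single bond. The product is a five-membered ring with no formal charge, and C2 and C6 are its two stereocentres.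

Each barrier stands above the separated molecules; all barriers rest on electronic energies from B3LYP-D3(BJ)/def2-SVP; every structure stays as optimised in the gas phase; a solvent model changes the energy alone. From a conductor-like polarizable continuum model of acetonitrile to the SMD (solvation model based on density) continuum model of acetonitrile this step's barrier goes from 22.3 kcal/mol to 21.2 kcal/mol, and the shift is -1.1 kcal/mol. With 284 steps of this class counted, eight of ten shifts lie from -1.9 kcal/mol to -1.2 kcal/mol, around a median of -1.5 kcal/mol; this step, itself counted, lies above that span. When a further step of the class is taken up, take 1.5 kcal/mol off its barrier in the conductor-like model of acetonitrile to estimate the one in the SMD model of acetonitrile, in most cases within 0.4 kcal/mol, the span's greatest distance from the median; the margin speaks of the shift alone and leaves open whether either model is right. Worked through for this step, 22.3 kcal/mol less 1.5 kcal/mol equals 20.8 kcal/mol; computed in the SMD model of acetonitrile, the barrier is 21.2 kcal/mol; the two lie 0.4 kcal/mol apart, inside the margin; with nothing taken off the gap would be 1.1 kcal/mol; a step past the span's end nearer the median may still be inside the margin, which goes by the longer side.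

How often such an estimate holds was counted on some computed cases of the class; for further cases it may hold less often.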